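`C1[CH2:3][C:7]1([C:9]#[N:1])[OH:6]`

The bonds change in a ring of four atoms at the saddle point: N1, C9, C7 and C3. To see how that ring arises, start from the reactant `C1[CH2:3][C:7]1([C:9]#[N:1])[OH:6]`. It is a three-membered carbon ring in which C7 carries both the hydroxyl oxygen O6 and the cyano group, C9 with its triple bond to N1. C3 is one of the two methylene carbons of that small ring and is bonded to C7.

The product is `C1[CH2:3][N:1]=[C:9]=[C:7]1[OH:6]`. Here the methylene carbon C3 has left C7 and now sits on the nitrogen. Two bonds tell the story as drawn: C7-C3 breaks, and C3-N1 forms. The methylene group therefore moves from one end of the cyano unit's attachment point to the nitrogen at the other end, passing over C9. The three-membered ring opens and a five-membered ring closes, one that holds N1, C9 and C7 in a row of cumulated double bonds, with O6 still on C7.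

The whole change is `C1[CH2:3][C:7]1([C:9]#[N:1])[OH:6]>>C1[CH2:3][N:1]=[C:9]=[C:7]1[OH:6]`, a single step with a single saddle point. Before any energy, the convention: energies are given in electronic energy at B3LYP-D3(BJ)/def2-SVP in the gas phase, unless something else is named, and a barrier is counted from the minimum at the reactant end of the path.

How high is the climb for such a shift of carbon, and where does the product end up against the reactant? The calculation gives an 81.1 kcal/mol barrier in electronic energy above the minimum at the reactant end of the path at B3LYP-D3(BJ)/def2-SVP in the gas phase. For the product it gives a 51.4 kcal/mol reaction energy in electronic energy between the minima at the two ends of the path at B3LYP-D3(BJ)/def2-SVP in the gas phase.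

A barrier is always a barrier at some level, and the next question is how the number moves when the level is changed while the structures stay as they were found. What does the dispersion term contribute? Leaving it out, the calculation gives an 81.8 kcal/mol barrier in electronic energy above the minimum at the reactant end of the path at B3LYP/def2-SVP//B3LYP-D3(BJ)/def2-SVP in the gas phase. As for the difference, at B3LYP-D3(BJ)/def2-SVP, in electronic energy, the D3(BJ) dispersion term moves the barrier, counted from the minimum at the reactant end of the path, by 0.7 kcal/mol, which counts as about the same.

What do the two other levels give? On the second of them the calculation gives an 86.7 kcal/mol barrier in electronic energy above the minimum at the reactant end of the path at M06-2X/def2-TZVP//B3LYP-D3(BJ)/def2-SVP in the gas phase, and the product comes with a 58.6 kcal/mol reaction energy in electronic energy between the minima at the two ends of the path at M06-2X/def2-TZVP//B3LYP-D3(BJ)/def2-SVP in the gas phase. Set against the starting value, going from B3LYP-D3(BJ)/def2-SVP to M06-2X/def2-TZVP//B3LYP-D3(BJ)/def2-SVP, in electronic energy in the gas phase, raises the barrier, counted from the minimum at the reactant end of the path, by 5.7 kcal/mol.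

Then the third. The calculation gives an 84.7 kcal/mol barrier in electronic energy above the minimum at the reactant end of the path at ωB97M-V/def2-TZVP//B3LYP-D3(BJ)/def2-SVP in the gas phase, along with a 53.4 kcal/mol reaction energy in electronic energy between the minima at the two ends of the path at ωB97M-V/def2-TZVP//B3LYP-D3(BJ)/def2-SVP in the gas phase. For this change of level, going from B3LYP-D3(BJ)/def2-SVP to ωB97M-V/def2-TZVP//B3LYP-D3(BJ)/def2-SVP, in electronic energy in the gas phase, raises the barrier, counted from the minimum at the reactant end of the path, by 3.6 kcal/mol.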